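`C1CCC([C:3]([O:1][CH2:6][CH:2]=[CH2:8])=[CH2:4])C1`

Both reactions start from an ether in which O1 links an allyl chain to a carbon-carbon double bond, and the two structures differ in a single group. The cyclopentyl member runs as `C1CCC([C:3]([O:1][CH2:6][CH:2]=[CH2:8])=[CH2:4])C1>>C1CCC([C:3](=[O:1])[CH2:4][CH2:8][CH:2]=[CH2:6])C1`, and the 4-nitrophenyl member runs as `O=[N+]([O-])c1ccc([C:3]([O:1][CH2:6][CH:2]=[CH2:8])=[CH2:4])cc1>>O=[N+]([O-])c1ccc([C:3](=[O:1])[CH2:4][CH2:8][CH:2]=[CH2:6])cc1`. In each, C3 carries O1, C4 and the varied group, with the cyclopentyl ring or the 4-nitrophenyl ring attached directly to C3. As drawn, C4-C8 forms and O1-C6 breaks, while C3-O1 and C2-C6 rise to double bonds and C4-C3 and C2-C8 drop to single bonds. The varied group sits on an atom that keeps all its neighbours, next to O1 and C4, one end each of the breaking and the forming bond. At the transition state the reacting atoms form a ring of six atoms, in a boat shape.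

From the structures alone, one would expect the vinyl part of the ring, around O1 and C4, to carry a partial negative charge at the transition state. The forecaster reasoned that a group on C3 able to pull electron density should stabilise that charge. It expected the nitro-capped ring to do just this by conjugation (a mistaken premise, since a ring on the middle atom C3 cannot delocalise the charge on O1 and C4, and pulls on it mainly by induction), and it expected the cyclopentyl group to offer no such help. The aryl group should also stabilise the reactant somewhat, but the forecaster judged that the gain at the transition state would be the stronger. The forecaster concluded that the 4-nitrophenyl member would have the lower barrier, and it guessed a size for the gap between the two.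

Energies need a convention here: energies are given in electronic energy at ωB97M-V/def2-TZVP//B3LYP-D3(BJ)/def2-SVP in the gas phase and a barrier is counted from the reactant at its lowest located minimum, unless something else is named. Direction first: the blind forecast that the 4-nitrophenyl member would have the lower barrier holds: the barrier in electronic energy above the reactant at its lowest located minimum at ωB97M-V/def2-TZVP//B3LYP-D3(BJ)/def2-SVP in the gas phase for the 4-nitrophenyl member, 33.9 kcal/mol, is lower than that for the cyclopentyl member, 36.8 kcal/mol. The blind forecast of 2.0 kcal/mol for the gap by which the 4-nitrophenyl member would lie below the other, both barriers taken in electronic energy above the reactant at its lowest located minimum at ωB97M-V/def2-TZVP//B3LYP-D3(BJ)/def2-SVP in the gas phase, came out 0.9 kcal/mol too small, which counts as a hit. As a single difference between the two members, the barrier in electronic energy above the reactant at its lowest located minimum at ωB97M-V/def2-TZVP//B3LYP-D3(BJ)/def2-SVP in the gas phase of the cyclopentyl member lies 2.9 kcal/mol above that of the 4-nitrophenyl member.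

For the progress of each bond, the bond orders are of Wiberg's kind, in the IAO basis, at B3LYP-D3(BJ)/def2-SVP. The group on C3 stands next to O1, the end of the breaking bond O1-C6. It stands next to C4 as well, the end of the forming bond C4-C8. The two bonds are read against each other in each member. Member by member, at the transition state of the 4-nitrophenyl member, O1-C6 is further along than C4-C8, and at the transition state of the cyclopentyl member, O1-C6 is further along than C4-C8. Across the pair, the two members are about the same in the mean share of their change in bond order that the two forming and breaking bonds have made, the share of its change in bond order that C4-C8 has made, the share of its change in bond order that O1-C6 has made and the synchronicity, all at the transition state. On where the saddle point stands along the path, the transition state is central in both members.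

The ketones at the end of the step are `[CH2:6]=[CH:2][CH2:8][CH2:4][C:3](=[O:1])C1CCCC1` and `[CH2:6]=[CH:2][CH2:8][CH2:4][C:3](=[O:1])c1ccc([N+](=O)[O-])cc1`, with C3 now double-bonded to O1. For the step as a whole, the reaction energy in electronic energy between the reactant and the product, each at its lowest located minimum at ωB97M-V/def2-TZVP//B3LYP-D3(BJ)/def2-SVP in the gas phase for the 4-nitrophenyl member, -19.7 kcal/mol, is higher than that for the cyclopentyl member, -21.3 kcal/mol. One last pair of barriers closes the comparison: the barrier in electronic energy above the reactant at its lowest located minimum at B3LYP-D3(BJ)/def2-SVP in the gas phase for the cyclopentyl member, 30.5 kcal/mol, is higher than that for the 4-nitrophenyl member, 27.9 kcal/mol.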